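Let us begin with what the drawing of `C[C:7](=O)[C@H:2](N)[C@@H:1](C)[NH2:8]` shows. C7 is the carbonyl carbon of an acetyl group, carrying its methyl group and its oxygen, and it is bonded to C2. C2 bears an amino group and a hydrogen, and is bonded to C1. C1 carries a methyl group, a hydrogen and the amino nitrogen N8. Along the chain we read C7, C2, C1, N8, with N8 and C7 at the two ends.

The products are `C/[CH:1]=[CH:2]/N` and `C[C:7](=O)[NH2:8]`. In the amide, N8 is attached to C7, so C7-N8 forms. The acetyl group has left the chain, so C2-C7 breaks, and the nitrogen has left its carbon, so C1-N8 breaks. Between the two carbons that remain, C2-C1 rises to a double bond, and the amino group on C2 ends up on that alkene. At the saddle point the reacting atoms C7, C2, C1 and N8 form a ring of four atoms.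

How high is the barrier for such an exchange, and how does the number depend on the level at which we ask? We need a convention before any energy goes on the board: barriers are counted from the minimum at the reactant end of the path; unless something else is named they are given in electronic energy, in the gas phase, at B3LYP-D3(BJ)/def2-SVP.

For the step at the level of the geometries, the calculation gives a barrier in electronic energy above the minimum at the reactant end of the path at B3LYP-D3(BJ)/def2-SVP in the gas phase that comes to 57.4 kcal/mol. The two ends of the path are separated by a reaction energy of -8.0 kcal/mol in electronic energy between the minima at the two ends of the path at B3LYP-D3(BJ)/def2-SVP in the gas phase.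

What does the dispersion term do here? With that term left out we get a barrier in electronic energy above the minimum at the reactant end of the path at B3LYP/def2-SVP//B3LYP-D3(BJ)/def2-SVP in the gas phase that comes to 57.7 kcal/mol, and at B3LYP-D3(BJ)/def2-SVP, in electronic energy, the D3(BJ) dispersion term moves the barrier, counted from the minimum at the reactant end of the path, by 0.3 kcal/mol, which counts as about the same.

Now we turn to the next level by name, as a single point on the same set of optimised structures. Here we find a barrier in electronic energy above the minimum at the reactant end of the path at M06-2X/def2-TZVP//B3LYP-D3(BJ)/def2-SVP in the gas phase that comes to 61.7 kcal/mol. As for the shift, in electronic energy in the gas phase, the change from B3LYP-D3(BJ)/def2-SVP to M06-2X/def2-TZVP//B3LYP-D3(BJ)/def2-SVP raises the barrier, counted from the minimum at the reactant end of the path, by 4.3 kcal/mol. The accompanying balance is a reaction energy of -5.3 kcal/mol in electronic energy between the minima at the two ends of the path at M06-2X/def2-TZVP//B3LYP-D3(BJ)/def2-SVP in the gas phase.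

What does the remaining level say of this saddle point? We write down a barrier in electronic energy above the minimum at the reactant end of the path at ωB97M-V/def2-TZVP//B3LYP-D3(BJ)/def2-SVP in the gas phase that comes to 61.6 kcal/mol, beside a reaction energy of -4.5 kcal/mol in electronic energy between the minima at the two ends of the path at ωB97M-V/def2-TZVP//B3LYP-D3(BJ)/def2-SVP in the gas phase. Set against the starting number, in electronic energy in the gas phase, the change from B3LYP-D3(BJ)/def2-SVP to ωB97M-V/def2-TZVP//B3LYP-D3(BJ)/def2-SVP raises the barrier, counted from the minimum at the reactant end of the path, by 4.3 kcal/mol.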